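`CO/[CH:9]=[CH:7]\[CH:4]=[CH2:2].O=C/[CH:1]=[CH:3]/Cl`

Student: If a paper quotes one barrier for this cycloaddition, how much does that number depend on the level it was obtained at?

Tutor: Let us look at the step before any number. C2-C3 forms and C9-C1 forms; these are the two new bonds between the diene `[CH2:2]=[CH:4]/[CH:7]=[CH:9]\OC` and its partner `O=C/[CH:1]=[CH:3]/Cl`. Inside the diene, C2-C4 drops to a single bond and C7-C9 drops to a single bond, while C4-C7 rises to a double bond. In the partner, C3-C1 drops to a single bond. With labels the whole change reads `CO/[CH:9]=[CH:7]\[CH:4]=[CH2:2].O=C/[CH:1]=[CH:3]/Cl>>CO[C@@H:9]1[CH:7]=[CH:4][CH2:2][C@H:3](Cl)[C@H:1]1C=O`. The methoxy group stands on C9, the aldehyde group on C1 and the chlorine on C3, so in the product `CO[C@@H]1C=CC[C@H](Cl)[C@H]1C=O` all three sit on neighbouring ring carbons. At the saddle point the reacting atoms form a ring of six atoms, with the diene s-cis and the approach endo.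

The saddle point and the minima on both sides were optimised at B3LYP-D3(BJ)/def2-SVP, and every other level is a single point on those structures. Before the energies, one convention: barriers are counted from the separated molecules; unless something else is named they are given in electronic energy, in the gas phase, at B3LYP-D3(BJ)/def2-SVP.

How high is the barrier at the level of the geometries, and what does the reaction give back? For the climb the calculation finds a barrier in electronic energy above the separated molecules at B3LYP-D3(BJ)/def2-SVP in the gas phase that comes to 10.2 kcal/mol. Across the step it has a -40.1 kcal/mol reaction energy in electronic energy between the separate, relaxed molecules of the two sides at B3LYP-D3(BJ)/def2-SVP in the gas phase.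

What do the two levels that carry the same functional name give? One of them yields a barrier in electronic energy above the separated molecules at B3LYP/def2-SVP//B3LYP-D3(BJ)/def2-SVP in the gas phase that comes to 22.1 kcal/mol. As for the shift, set against B3LYP-D3(BJ)/def2-SVP, B3LYP/def2-SVP//B3LYP-D3(BJ)/def2-SVP raises the barrier, counted from the separated molecules, by 11.8 kcal/mol, both in electronic energy in the gas phase. The other yields a barrier in electronic energy above the separated molecules at B3LYP/6-31G(d)//B3LYP-D3(BJ)/def2-SVP in the gas phase that comes to 22.3 kcal/mol, and here set against B3LYP-D3(BJ)/def2-SVP, B3LYP/6-31G(d)//B3LYP-D3(BJ)/def2-SVP raises the barrier, counted from the separated molecules, by 12.1 kcal/mol, both in electronic energy in the gas phase.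

Next come the two levels of another name, one basis set after the other. On the split-valence basis the result is a barrier in electronic energy above the separated molecules at PBE0-D3(BJ)/def2-SVP//B3LYP-D3(BJ)/def2-SVP in the gas phase that comes to 8.6 kcal/mol. Set against B3LYP-D3(BJ)/def2-SVP, PBE0-D3(BJ)/def2-SVP//B3LYP-D3(BJ)/def2-SVP lowers the barrier, counted from the separated molecules, by 1.6 kcal/mol, both in electronic energy in the gas phase. For the second of the pair, set against B3LYP-D3(BJ)/def2-SVP, PBE0-D3(BJ)/def2-TZVP//B3LYP-D3(BJ)/def2-SVP raises the barrier, counted from the separated molecules, by 3.0 kcal/mol, both in electronic energy in the gas phase.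

One level remains. It comes with a -43.6 kcal/mol reaction energy in electronic energy between the separate, relaxed molecules of the two sides at ωB97X-D/6-311+G(d,p)//B3LYP-D3(BJ)/def2-SVP in the gas phase. And its barrier? Set against B3LYP-D3(BJ)/def2-SVP, ωB97X-D/6-311+G(d,p)//B3LYP-D3(BJ)/def2-SVP raises the barrier, counted from the separated molecules, by 6.7 kcal/mol, both in electronic energy in the gas phase.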